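The forecaster thought of the azide and the ring nitrogen beside it on seeing `Fc1ccc(-c2cnc[c:1]([N:8]=[N+:4]=[N-:7])[n:5]2)cc1>>Fc1ccc(-c2cnc[c:1]3[n:8][n:4][n:7][n:5]23)cc1`. The step drawn here, read from left to right, is an azide-tetrazole ring closure. The azide stands on C1, and N5 is the ring nitrogen bonded to C1. The terminal nitrogen of the azide is N7, so closing the ring means that N5-N7 forms. A fluorophenyl group stands on the other ring carbon bonded to N5, and a second ring nitrogen lies across the ring from N5.

The forecaster pictured N5 as the nucleophilic end of the closure and N7 as the electrophilic end. It assumed that the reactant at the path minimum would already have the azide turned toward N5. No rotational penalty should then enter the barrier. The forecaster reasoned that the main cost would be the bending of the nearly linear azide and the approach of the two nitrogens. It argued that the second ring nitrogen would make N5 a poorer donor and should raise the barrier somewhat. The fluorophenyl group, which in fact stands on a carbon next to N5, was mistakenly thought to be remote, and so was not expected to change much. On that view, it might at most raise the barrier marginally by drawing further on the lone pair of N5. The forecaster concluded that these costs would set the height of the barrier. For the geometry, the forecaster pictured a saddle point with the forming bond still long and the azide already well bent. It concluded that the transition state would be central and lie roughly midway along the reaction coordinate.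

The question of height comes first, and unless something else is named, an energy here is an electronic energy at ωB97M-V/def2-TZVP on geometries from B3LYP-D3(BJ)/def2-SVP in the gas phase and a barrier is counted from the minimum at the reactant end of the path. The path runs in one stage. The calculation gives a 20.6 kcal/mol barrier in electronic energy above the minimum at the reactant end of the path at ωB97M-V/def2-TZVP//B3LYP-D3(BJ)/def2-SVP in the gas phase. The blind forecast of 24.0 kcal/mol for the barrier in electronic energy above the minimum at the reactant end of the path at ωB97M-V/def2-TZVP//B3LYP-D3(BJ)/def2-SVP in the gas phase came out 3.4 kcal/mol too high. Across the whole step the balance between the open azide and the tetrazole is a -1.7 kcal/mol reaction energy in electronic energy between the minima at the two ends of the path at ωB97M-V/def2-TZVP//B3LYP-D3(BJ)/def2-SVP in the gas phase.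

The next matter is the forming bond, whose two ends the drawing leaves unbonded in the azide. The tetrazole has an N5-N7 distance of 1.35 Å at the product end of the path. The optimised saddle point has an N5-N7 distance of 1.94 Å at the transition state. The forecast of 2.02 Å for N5-N7 came out 0.08 Å too long, which counts as a hit.

What the bonding looks like at that point is the last question. Here, by bond order is meant the Wiberg bond order in the IAO basis, by charge the IAO charge, at B3LYP-D3(BJ)/def2-SVP. Across the closing ring the calculation has N5-N7 with a bond order of 0.49 at the transition state, C1-N8 with a bond order of 1.21 and N4-N7 with a bond order of 2.05. N5-N7 has covered 40% of the way to its product bond order. On the look of the transition state, the blind forecast that the transition state would be central does not hold: the saddle point is early.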